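Student: Which bonds have to be made and broken in `CCO[C:3](/[CH:7]=[CH:2]\[CH:8]=[CH:1]\C)=[C:4]=O>>CCO[C:3]1=[CH:7][CH:2]=[CH:8][C@H:1](C)[C:4]1=O`?

Tutor: The one bond that is new on the product side is C4-C1, which joins the central ketene carbon C4 to C1, the terminal carbon of the diene. As drawn, from left to right, this step is a six-electron ring closure of a dienylketene to a cyclohexa-2,4-dienone. The molecule on the left is an open chain: the ketene's carbons are C3 and C4, with the oxygen on C4, and a diene is attached at C3 and runs from C7 through C2 and C8 to C1. The molecule on the right is a single ring of six carbon atoms carrying a ketone. No bond is lost outright on the drawing, and the remaining changes are changes of bond order. C4-C3 drops to a single bond, C7-C2 drops to a single bond and C8-C1 drops to a single bond. C3-C7 rises to a double bond and C2-C8 rises to a double bond. An ethoxy group sits on C3. C1 carries a methyl group and a hydrogen; it has three neighbours in the reactant and four in the product, where it is drawn as a stereocentre of one configuration. C4 has two neighbours in the reactant and three in the product, and its oxygen is a ketone oxygen there.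

The two reaction energies told here are taken between the reactant and the product, each at its lowest located minimum, as the product side's energy less the reactant side's; throughout this class one molecule becomes another; everything here is at B3LYP-D3(BJ)/def2-SVP in the gas phase, the geometries and harmonic frequencies too. A correction of +2.5 kcal/mol leads from this step's reaction energy of -35.8 kcal/mol in electronic energy to -33.3 kcal/mol with zero-point energy. Every vibration keeps some energy even at absolute zero, its zero-point energy; no molecule is gained or lost here, so the correction reflects stiffer or softer vibrations, not more or fewer of them. Whatever the class, over 14,077 computed steps in which one molecule becomes another, the largest with 26 non-hydrogen atoms, the corrections have their median at 0.0 kcal/mol; -0.9 kcal/mol to +1.8 kcal/mol holds four in five; so a step of no known class is estimated by its electronic reaction energy unchanged, with 1.8 kcal/mol as the margin. For the 127 steps counted in this class alone the correction has a median of +1.8 kcal/mol and spans +1.6 kcal/mol to +2.3 kcal/mol in four cases of five; this step lies over that range. Knowing the class sharpens the estimate: add 1.8 kcal/mol to the electronic reaction energy of a further step to reach the one with zero-point energy, margin 0.5 kcal/mol, that range's farthest reach from its median; such a margin covers the correction alone and says nothing of how accurate either reaction energy is. This step by the coarser rule: -35.8 kcal/mol unchanged, against -33.3 kcal/mol from the calculation, a gap of 2.5 kcal/mol, outside that rule's margin of 1.8 kcal/mol. The class's rule on this step: -35.8 kcal/mol plus 1.8 kcal/mol gives -34.0 kcal/mol, 0.7 kcal/mol from the computed -33.3 kcal/mol, outside the class's margin of 0.5 kcal/mol; on this step the class's rule is the closer of the two.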